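`CC(=O)[N-:8][N+:9](C)=[CH2:1].CC(=O)O[CH:5]=[CH2:3]`

Bonds made and broken: C1-C5 forms and N8-C3 forms. Nothing on the list breaks outright. C1-N9, drawn double in the ylide, drops to a single bond, and C5-C3, the vinyl double bond, drops to a single bond as well.

The two molecules. The one reactant is `CC(=O)[N-:8][N+:9](C)=[CH2:1]`: C1 is a methylene end on the cationic N9, which also carries a methyl group, and the neighbouring N8 holds the negative formal charge and an acetyl group. The other is `CC(=O)O[CH:5]=[CH2:3]`: C3 is the terminal methylene carbon and C5 carries the acetoxy group. C1 joins C5 and N8 joins C3, so a ring closes. The product `CC(=O)O[C@H:5]1[CH2:1][N:9](C)[N:8](C(C)=O)[CH2:3]1` has a five-membered ring made of C5, C1, N9, N8 and C3, with both formal charges gone and the acetoxy group still on C5. Whole reaction for later reference: `CC(=O)[N-:8][N+:9](C)=[CH2:1].CC(=O)O[CH:5]=[CH2:3]>>CC(=O)O[C@H:5]1[CH2:1][N:9](C)[N:8](C(C)=O)[CH2:3]1`.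

The saddle point that was located is the endo one. Its geometry, and those of the minima on both sides, were optimised at B3LYP-D3(BJ)/def2-SVP in the gas phase; every other level below is a single point on those geometries.

Questions to myself. How high is the barrier at the geometry's own level? What does each of the other levels make of it? Which way, and by how much, does each one shift the number?

Convention for these notes: unless something else is named, an energy here is an electronic energy at B3LYP-D3(BJ)/def2-SVP in the gas phase, and a barrier is counted from the separated molecules.

At the geometry's own level the cycloaddition has a 6.1 kcal/mol barrier in electronic energy above the separated molecules at B3LYP-D3(BJ)/def2-SVP in the gas phase. Now the other levels, one name after another. The single point that comes next has a 15.1 kcal/mol barrier in electronic energy above the separated molecules at B3LYP/6-31G(d)//B3LYP-D3(BJ)/def2-SVP in the gas phase. The next level yields a 4.8 kcal/mol barrier in electronic energy above the separated molecules at PBE0-D3(BJ)/def2-SVP//B3LYP-D3(BJ)/def2-SVP in the gas phase. The remaining one comes out with an 8.3 kcal/mol barrier in electronic energy above the separated molecules at ωB97X-D/def2-SVP//B3LYP-D3(BJ)/def2-SVP in the gas phase.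

Reaction energies, same order. For ring closure the calculation finds a -48.3 kcal/mol reaction energy in electronic energy between the separate, relaxed molecules of the two sides at B3LYP-D3(BJ)/def2-SVP in the gas phase. Then comes a -40.4 kcal/mol reaction energy in electronic energy between the separate, relaxed molecules of the two sides at B3LYP/6-31G(d)//B3LYP-D3(BJ)/def2-SVP in the gas phase. After that, a -57.1 kcal/mol reaction energy in electronic energy between the separate, relaxed molecules of the two sides at PBE0-D3(BJ)/def2-SVP//B3LYP-D3(BJ)/def2-SVP in the gas phase. And finally a -56.8 kcal/mol reaction energy in electronic energy between the separate, relaxed molecules of the two sides at ωB97X-D/def2-SVP//B3LYP-D3(BJ)/def2-SVP in the gas phase.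

Shifts against the geometry's own level, again in that order. Going from B3LYP-D3(BJ)/def2-SVP to B3LYP/6-31G(d)//B3LYP-D3(BJ)/def2-SVP, in electronic energy in the gas phase, raises the barrier, counted from the separated molecules, by 9.0 kcal/mol. Going from B3LYP-D3(BJ)/def2-SVP to PBE0-D3(BJ)/def2-SVP//B3LYP-D3(BJ)/def2-SVP, in electronic energy in the gas phase, lowers the barrier, counted from the separated molecules, by 1.3 kcal/mol. Going from B3LYP-D3(BJ)/def2-SVP to ωB97X-D/def2-SVP//B3LYP-D3(BJ)/def2-SVP, in electronic energy in the gas phase, raises the barrier, counted from the separated molecules, by 2.2 kcal/mol. Outside that comparison, ωB97M-V/def2-TZVP, which benchmarks usually find more accurate, gives this step a barrier of 10.6 kcal/mol and a reaction energy of -50.6 kcal/mol on the same geometries.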